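`[CH2:8]1[CH2:3][N:7]([CH2:6]CN2C(CS[C@@H]2c2ccccc2)=O)[CH2:2][CH2:1][NH:4]1`

We begin beside the ring: N7 carries C6, the first carbon of a chain that ends at the nitrogen of a lactam ring holding sulfur and a phenyl group, while N4 carries only H4. Here is the whole molecule on the board: `[CH2:8]1[CH2:3][N:7]([CH2:6]CN2C(CS[C@@H]2c2ccccc2)=O)[CH2:2][CH2:1][NH:4]1`. We read the moving part as the path C3-C8-N4-C1-C2-N7, and a bond from N7 back to C3 closes it into a ring. N4 and N7 face each other across that ring. No bond forms or breaks: this is a piperazine ring leaving its chair. The chair is the one in which H4 on N4 is equatorial and C6 on N7 is equatorial. The ring begins as a chair and ends as a twist-boat. The neural network potential OrbMol v2 gave energies and structures.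

The forecaster, with only the drawing and the motion in hand, started from the carbocyclic chair-to-twist-boat picture and adjusted it for the nitrogens. Carbon-nitrogen bonds were shorter than carbon-carbon bonds, which tightened torsional and transannular contacts, yet each nitrogen carried fewer substituents than a carbon, which eased eclipsing, and the forecaster let these effects roughly cancel. The starting arrangement looked like the best one available, with the small hydrogen adapting easily and both nitrogens free to adjust their shape on the way up. The chain on N7, the only bulky group on the ring, was taken to stay on an outward-facing position in the twist-boat and to add only a little through gauche changes around C6. The thiazolidinone and its phenyl group seemed too far away to matter, and any weak attraction between the lactam carbonyl and ring hydrogens was treated as alike at both ends unless the chain refolded. Less favourable nitrogen lone pair orientations and shifting ring dipoles then persuaded the forecaster to nudge the end upward.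

Now we turn to the calculation. The potential imitates ωB97M-V/def2-TZVPD. We follow the geometry along the path before we touch any energy. The ring's puckering amplitude reads 0.57 Å in the transition structure, against 0.59 Å in the chair and 0.76 Å in the twist-boat. Next we take the atoms where the ring meets its neighbours. The total of the bond angles around N7 moves from about 335° through 332° in the transition structure to about 335°. The total of the bond angles around N4 is about 330° in the chair, 338° in the transition structure and about 325° in the twist-boat. How far does the ring climb from its chair? Gas-phase electronic energy is meant, measured from the first minimum. On the board we now write a 10.2 kcal/mol barrier. The barrier comes from one initial conformer. The guess of 10.5 kcal/mol for the barrier proved 0.3 kcal/mol too high. Where does the climb end? The end lies 5.2 kcal/mol above the start. Beside it we add a return barrier of 5.0 kcal/mol. On the end minus the start the forecaster said 6.3 kcal/mol, which is 1.1 kcal/mol too high. This is the first leg of a ring inversion; the way on to the other chair was not computed.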